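A: Start with the bonds. In `[H]/N=[C:1]1\[O:2][CH2:5][O:3][CH2:4]1` two ring bonds have to go: C1-C4 breaks, and C5-O2 breaks. No new bond is made between atoms that were apart.

B: And what is left when those two are gone?

A: Two fragments. C1 keeps its nitrogen and O2, and C1-O2 rises to a double bond, which gives `N=[C:1]=[O:2]`. The other fragment is C4, O3 and C5, drawn as `[O+:3](=[CH2:5])[CH2-:4]`, where O3-C5 rises to a double bond, O3 carries a formal positive charge and C4 a formal negative one.

B: The starting ring holds C1, O2, C5, O3 and C4, five atoms as drawn. What about the saddle point?

A: There the reacting atoms form a ring of five atoms. The imine nitrogen stays outside it, bonded to C1 throughout.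

B: Where were the geometries found?

A: The saddle point and the minima on both sides were optimised at B3LYP-D3(BJ)/def2-SVP in the gas phase. The other two levels are single points on those structures.

B: Then two things are open. How high is the barrier for splitting this ring? And how far does that number depend on the level named beside it?

A: A convention before any energy: what follows is electronic energy at B3LYP-D3(BJ)/def2-SVP in the gas phase wherever nothing else is named, with each barrier counted from the minimum at the reactant end of the path.

B: Take the shifts ahead of the barriers themselves. What comes of leaving the dispersion term out while keeping the basis set?

A: For this saddle point, set against B3LYP-D3(BJ)/def2-SVP, B3LYP/def2-SVP//B3LYP-D3(BJ)/def2-SVP moves the barrier, counted from the minimum at the reactant end of the path, by 0.1 kcal/mol, which counts as about the same, both in electronic energy in the gas phase.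

B: And the third level, which differs in both parts of its name?

A: Set against B3LYP-D3(BJ)/def2-SVP, M06-2X/def2-TZVP//B3LYP-D3(BJ)/def2-SVP raises the barrier, counted from the minimum at the reactant end of the path, by 9.1 kcal/mol, both in electronic energy in the gas phase.

B: Now the barriers, in the same order of levels.

A: For the cleavage of C1-C4 and C5-O2, with the saddle point and the minima on both sides kept as optimised at B3LYP-D3(BJ)/def2-SVP, the barrier in electronic energy above the minimum at the reactant end of the path in the gas phase comes to 64.4 kcal/mol at B3LYP-D3(BJ)/def2-SVP, 64.5 kcal/mol at B3LYP/def2-SVP and 73.5 kcal/mol at M06-2X/def2-TZVP.

B: And the far end of the path, the two fragments against the ring?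

A: At the geometry's own level the computed result is a 60.4 kcal/mol reaction energy in electronic energy between the minima at the two ends of the path at B3LYP-D3(BJ)/def2-SVP in the gas phase. Next comes a 59.1 kcal/mol reaction energy in electronic energy between the minima at the two ends of the path at B3LYP/def2-SVP//B3LYP-D3(BJ)/def2-SVP in the gas phase. The third single point yields a 69.7 kcal/mol reaction energy in electronic energy between the minima at the two ends of the path at M06-2X/def2-TZVP//B3LYP-D3(BJ)/def2-SVP in the gas phase.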